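We start with the atoms that flank the bond joining the rings, and we put the drawing on the board: `[cH:6]1ccc[c:7]([c:2]1-[c:4]1[cH:9]cn(Cc2ccccc2)c(=O)[c:5]1[C:1]#N)[CH3:3]` Of the four atoms beside the axis, C7 bears a methyl group, C6 bears a hydrogen, C5 bears a cyano group and C9 bears a hydrogen. C4 sits in a pyridone ring, with C5 and C9 as its ring neighbours. Moving on from C5 we meet the carbonyl carbon, then the ring nitrogen with its benzyl group, then an unlabelled ring carbon that leads back to C9. C2 sits in a benzene ring, with C6 and C7 as its ring neighbours. The methyl carbon on C7 carries H3, C6 carries H6, C9 carries H9, and the cyano group joins C5 through its carbon, C1. We turn the rings about C2-C4, and the drawing stays as it was at both ends. The step is the passage of two linked aromatic rings through one plane. We now need shapes and energies along that turn, and we take them from one source. Coordinates and energies stem from a neural network potential, OrbMol v2. The drawing leaves several questions, and we write them on the board. Which atoms come to face each other as the rings pass? How near do the atoms on each edge get? Does the bond C2-C4 stretch, and does the angle at C2 give way? What does the passage cost, and do the two ends differ in energy? We take the shape first. The twist about C2-C4 runs from about 65° through 0° in the transition state to about 70°. The torsion angle C7-C2-C4-C5 measures 180° at the transition state. In the flat form C7 lines up with C9, and C6 with C5. On the edge where C7 faces C9, the closest contact at the transition state is H3···H9 at 1.91 Å. At the transition state, where C6 meets C5, H6···C1 is down to 2.04 Å. At the transition state C2-C4 reads 1.51 Å; it is 1.49 Å in the form it leaves and 1.49 Å in the form it reaches. In the form it leaves the angle C6-C2-C4 is 119°, at the transition state 118°, in the form it reaches 119°. The potential was trained to match ωB97M-V/def2-TZVPD. With the shape on the board, we move to the energies. The zero is the starting form, in gas-phase electronic energy, if nothing else is said. For the passage we write down a 13.8 kcal/mol barrier in electronic energy and a barrier of 15.9 kcal/mol in free energy at 298 K, Grimme's treatment of low modes. The path started from one initial conformer. End minus start comes to 0.1 kcal/mol in electronic energy, and the two count as level. In free energy at 298 K, end minus start is -0.2 kcal/mol. Only this passage was computed, not the one that brings C7 past C5.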